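Let us begin with the ring on the left of the board, `O=[c:4]1[o:7][c:3](-c2ccc(-c3ccncc3)cc2)[n:2][s:5]1`. It has five atoms. C4 carries the exocyclic carbonyl oxygen and stands between O7 and S5. C3 stands between O7 and N2, and it carries the aryl group: a benzene ring with a pyridine ring attached at its para position, through the pyridine carbon opposite the ring nitrogen. N2 and S5 are bonded to each other. Now we write out the whole step: `O=[c:4]1[o:7][c:3](-c2ccc(-c3ccncc3)cc2)[n:2][s:5]1>>O=[C:4]=[O:7].c1cc(-c2ccc([C:3]#[N+:2][S-:5])cc2)ccn1`. The step drawn here, read from left to right, is a loss of carbon dioxide from a 1,3,4-oxathiazol-2-one to a nitrile sulfide.

Reading across the arrow, C3-O7 breaks and S5-C4 breaks. C4 and O7 leave with the exocyclic oxygen as carbon dioxide, and C4-O7 rises to a double bond. C3, N2 and S5 stay joined as a chain on the aryl group, with a triple bond drawn between C3 and N2, a positive charge on N2 and a negative charge on S5.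

So we have some questions to put on the board. How high is the saddle point on the way there? From which zero do we count it? How far does that number travel when we change the level, and what does a continuum medium do to it? Where does the step end in energy?

We fix our convention here: barriers are counted from the reactant at its lowest located minimum; unless something else is named they are given in electronic energy, in the gas phase, at ωB97M-V/def2-TZVP//B3LYP-D3(BJ)/def2-SVP. For this step we arrive at a barrier in electronic energy above the reactant at its lowest located minimum at ωB97M-V/def2-TZVP//B3LYP-D3(BJ)/def2-SVP in the gas phase that comes to 41.9 kcal/mol.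

Now the zero. The path offers a starting point of its own, and from there we have a barrier in electronic energy above the minimum at the reactant end of the path at ωB97M-V/def2-TZVP//B3LYP-D3(BJ)/def2-SVP in the gas phase that comes to 41.9 kcal/mol.

Next, let us hold the structures still and change the level. On the geometries optimised at B3LYP-D3(BJ)/def2-SVP, the saddle point's and those of the minima on both sides, the barrier in electronic energy above the reactant at its lowest located minimum in the gas phase comes to 34.0 kcal/mol at B3LYP-D3(BJ)/def2-SVP, 34.5 kcal/mol at B3LYP-D3(BJ)/6-31G(d), 40.2 kcal/mol at PBE0-D3(BJ)/def2-SVP, 41.3 kcal/mol at ωB97X-D/def2-TZVP and 41.9 kcal/mol at ωB97M-V/def2-TZVP.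

We take the geometry's own level as our reference and go through the others in turn. Set against B3LYP-D3(BJ)/def2-SVP, B3LYP-D3(BJ)/6-31G(d)//B3LYP-D3(BJ)/def2-SVP moves the barrier, counted from the reactant at its lowest located minimum, by 0.5 kcal/mol, which counts as about the same, both in electronic energy in the gas phase. Our next comparison is this: set against B3LYP-D3(BJ)/def2-SVP, PBE0-D3(BJ)/def2-SVP//B3LYP-D3(BJ)/def2-SVP raises the barrier, counted from the reactant at its lowest located minimum, by 6.2 kcal/mol, both in electronic energy in the gas phase. The third runs the same way: set against B3LYP-D3(BJ)/def2-SVP, ωB97X-D/def2-TZVP//B3LYP-D3(BJ)/def2-SVP raises the barrier, counted from the reactant at its lowest located minimum, by 7.2 kcal/mol, both in electronic energy in the gas phase.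

Last comes the medium, with two continuum models for each of two solvents. We start with going from the gas phase to a conductor-like polarizable continuum model of toluene at B3LYP-D3(BJ)/def2-SVP, in electronic energy, moves the barrier, counted from the reactant at its lowest located minimum, by 0.6 kcal/mol, which counts as about the same. With the second model of that solvent, going from the gas phase to the SMD (solvation model based on density) continuum model of toluene at B3LYP-D3(BJ)/def2-SVP, in electronic energy, moves the barrier, counted from the reactant at its lowest located minimum, by 0.9 kcal/mol, which counts as about the same. We turn to the other solvent, where going from the gas phase to a conductor-like polarizable continuum model of acetonitrile at B3LYP-D3(BJ)/def2-SVP, in electronic energy, lowers the barrier, counted from the reactant at its lowest located minimum, by 1.2 kcal/mol. Its second model completes the set: going from the gas phase to the SMD (solvation model based on density) continuum model of acetonitrile at B3LYP-D3(BJ)/def2-SVP, in electronic energy, lowers the barrier, counted from the reactant at its lowest located minimum, by 1.6 kcal/mol.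

Where does the step lead?

The path closes with a reaction energy of 8.5 kcal/mol in electronic energy between the minima at the two ends of the path at B3LYP-D3(BJ)/def2-SVP in the gas phase.

It also closes with a reaction energy of 17.7 kcal/mol in electronic energy between the minima at the two ends of the path at ωB97M-V/def2-TZVP//B3LYP-D3(BJ)/def2-SVP in the gas phase.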